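Looking at `CC[CH2:1][O:4][CH2:6][CH3:9]`, the forecaster thought of a cyclic fragmentation that would run in a single pass. Let us draw what the structures themselves tell us. H1 sits on C1, the carbon next to O4 on the propyl side. H9 sits on C9, the terminal carbon of the ethyl side. Going round from H1 through C1, O4, C6 and C9 to H9, we count a ring of six atoms. C1-H1 breaks, C9-H9 breaks, O4-C6 breaks, and H1-H9 forms. What leaves the board is `CCC=O`, `C=C` and `[H][H]`.

Now the reasoning toward a barrier. The forecaster reasoned that both bonds from carbon to hydrogen would have to be weakened before the new bond between the two hydrogens could pay anything back. It reasoned that the bond from oxygen to carbon would also have to stretch beyond its normal length before the incipient pi bonds could compensate. The forecaster expected only slight assistance from the oxygen lone pairs and from the ethyl group on the carbinol carbon. The forecaster argued that the open chain would offer no relief on fragmenting, and that a neutral arrangement would give the substituents no charge separation to stabilize. The climb was therefore expected to be a costly one.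

For the geometry, the forecaster pictured the hydrogen on the propyl side pulled away from its carbon and already near its partner. The bond from oxygen to the ethyl carbon should, in the forecaster's view, be elongated beyond its equilibrium value. The forecaster judged that these bonds would be neither slightly perturbed nor entirely gone, and that the transition state should therefore sit midway.

We turn to the calculation, starting with where the bonds begin. The ether shows a C1-H1 distance of 1.11 Å at the reactant end of the path and an O4-C6 distance of 1.41 Å. At the saddle point the calculation gives 0.93 Å for H1-H9 and 1.46 Å for C9-H9 and 2.12 Å for O4-C6 and 1.51 Å for C1-H1 at the transition state. The saddle point has a single imaginary frequency of 935i cm-1. Which atoms move in that mode? C1-H1 makes up 39% of the stretching of the four forming and breaking bonds in the imaginary mode, and O4-C6 makes up 3% of the stretching of the four forming and breaking bonds in the imaginary mode.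

How far has each bond gone? A word on the bookkeeping: the charges are IAO charges and the bond orders are of Wiberg's kind, in the IAO basis, at B3LYP-D3(BJ)/def2-SVP. The calculation finds that O4-C6 has covered 68% of the way to its product bond order at the transition state, and that H1-H9 has covered 49% of the way to its product bond order. Over the whole ring, the four forming and breaking bonds have made 60% of their change in bond order on average. We also get a synchronicity of 0.94 at the transition state, and along the path the bonds change in one stage.

Now we need the energy, and its convention: the level is ωB97M-V/def2-TZVP//B3LYP-D3(BJ)/def2-SVP in the gas phase and the energies are given in electronic energy, unless something else is named; a barrier is counted from the minimum at the reactant end of the path. The calculation gives a 78.4 kcal/mol barrier in electronic energy above the minimum at the reactant end of the path at ωB97M-V/def2-TZVP//B3LYP-D3(BJ)/def2-SVP in the gas phase. The fragments come out with a reaction energy of 39.7 kcal/mol in electronic energy between the minima at the two ends of the path at ωB97M-V/def2-TZVP//B3LYP-D3(BJ)/def2-SVP in the gas phase.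

We go through the guesses one at a time. On the climb: the blind forecast of 76.0 kcal/mol for the barrier in electronic energy above the minimum at the reactant end of the path at ωB97M-V/def2-TZVP//B3LYP-D3(BJ)/def2-SVP in the gas phase came out 2.4 kcal/mol too low. On the bond to the ethyl carbon: the blind forecast of 2.02 Å for O4-C6 at the transition state came out 0.10 Å too short, which counts as a hit. On the hydrogen at the propyl side: the forecast of 1.48 Å for C1-H1 came out 0.03 Å too short, which counts as a hit. On the place of the saddle point along the path: the blind forecast that the transition state would be central holds: this is a central transition state.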